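In the reactant `OC[C:5](/[CH:3]=[CH:2]/COC[CH:9]=[CH2:7])=[CH2:8]`, C5 carries a hydroxymethyl group, a double bond to the terminal methylene C8 and a bond to C3, and C3 is double-bonded to C2. C2 bears a methylene, an ether oxygen and a second methylene, a chain that ends at C9, and C9 is double-bonded to the terminal methylene C7. The whole change is `OC[C:5](/[CH:3]=[CH:2]/COC[CH:9]=[CH2:7])=[CH2:8]>>OC[C:5]1=[CH:3][C@H:2]2COC[C@H:9]2[CH2:7][CH2:8]1`. As drawn, from left to right, this step is an intramolecular Diels-Alder reaction. C2-C9 and C8-C7 form as new bonds. C3-C5 rises to a double bond, C2-C3 drops to a single bond, C5-C8 drops to a single bond, and C9-C7 drops to a single bond. The product `OCC1=C[C@H]2COC[C@H]2CC1` holds a six-membered carbocycle fused to a five-membered ring that contains the ether oxygen. At the saddle point the ring fusion is cis.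

The forecaster reasoned that the plain terminal alkene carried no activating group. It thought that the hydroxymethyl group would do little to ease the climb. The forecaster argued that the tether would bring the reacting ends together and remove much of the entropic cost. The forecaster concluded that the barrier would be typical of an unactivated intramolecular reaction. The forecaster reasoned that trading two pi bonds for two sigma bonds would make the step strongly downhill.

Here the level is ωB97M-V/def2-TZVP//B3LYP-D3(BJ)/def2-SVP in the gas phase, energies are told in electronic energy and a barrier is measured from the reactant at its lowest located minimum, save where something else is named. Counted this way, the step has a 25.6 kcal/mol barrier in electronic energy above the reactant at its lowest located minimum at ωB97M-V/def2-TZVP//B3LYP-D3(BJ)/def2-SVP in the gas phase. The blind forecast of 27.0 kcal/mol for the barrier in electronic energy above the reactant at its lowest located minimum at ωB97M-V/def2-TZVP//B3LYP-D3(BJ)/def2-SVP in the gas phase was 1.4 kcal/mol too high, which counts as a hit.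

The path has its own starting point, and from it the step shows a 22.5 kcal/mol barrier in electronic energy above the minimum at the reactant end of the path at ωB97M-V/def2-TZVP//B3LYP-D3(BJ)/def2-SVP in the gas phase.

The next question is what other levels make of the same saddle point. Level after level on the same structures (the saddle point and the minima on both sides, from B3LYP-D3(BJ)/def2-SVP), the barrier in electronic energy above the reactant at its lowest located minimum in the gas phase reads 21.0 kcal/mol at B3LYP-D3(BJ)/def2-SVP, 18.7 kcal/mol at PBE0-D3(BJ)/def2-SVP, 19.8 kcal/mol at PBE0-D3(BJ)/def2-TZVP, 25.6 kcal/mol at ωB97X-D/6-311+G(d,p) and 25.6 kcal/mol at ωB97M-V/def2-TZVP. Each of these can be set against the level of the geometry. To begin with, in electronic energy in the gas phase, the change from B3LYP-D3(BJ)/def2-SVP to PBE0-D3(BJ)/def2-SVP//B3LYP-D3(BJ)/def2-SVP lowers the barrier, counted from the reactant at its lowest located minimum, by 2.3 kcal/mol. Next, in electronic energy in the gas phase, the change from B3LYP-D3(BJ)/def2-SVP to PBE0-D3(BJ)/def2-TZVP//B3LYP-D3(BJ)/def2-SVP lowers the barrier, counted from the reactant at its lowest located minimum, by 1.2 kcal/mol. Then, in electronic energy in the gas phase, the change from B3LYP-D3(BJ)/def2-SVP to ωB97X-D/6-311+G(d,p)//B3LYP-D3(BJ)/def2-SVP raises the barrier, counted from the reactant at its lowest located minimum, by 4.6 kcal/mol.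

The step ends in the bicyclic product. It has a reaction energy that comes to -41.6 kcal/mol in electronic energy between the reactant and the product, each at its lowest located minimum at ωB97M-V/def2-TZVP//B3LYP-D3(BJ)/def2-SVP in the gas phase. The blind forecast of -33.0 kcal/mol for the reaction energy in electronic energy between the reactant and the product, each at its lowest located minimum at ωB97M-V/def2-TZVP//B3LYP-D3(BJ)/def2-SVP in the gas phase was 8.6 kcal/mol too high. The path has a reaction energy that comes to -44.4 kcal/mol in electronic energy between the minima at the two ends of the path at ωB97M-V/def2-TZVP//B3LYP-D3(BJ)/def2-SVP in the gas phase. It also has a reaction energy that comes to -41.6 kcal/mol in electronic energy between the minima at the two ends of the path at B3LYP-D3(BJ)/def2-SVP in the gas phase.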